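From `C[C:6]#[N+:2][O-:4].CN(c1ccccc1)[C:8]#[N:5]>>CN(c1ccccc1)[c:8]1[o:4][n:2][c:6](C)[n:5]1`, the bonds to account for: C6-N5 and O4-C8 are the two that form, C6-N2 and N5-C8 are the two triple bonds that give up their triple character, and no bond is drawn as breaking outright. As drawn, from left to right, this step is a 1,3-dipolar cycloaddition of a nitrile oxide to a nitrile.

Notes to self on who is who. The left molecule is the nitrile oxide: C6 carries a methyl group and is triple-bonded to N2, N2 carries the formal plus charge, and O4, singly bonded to N2, carries the formal minus charge. The chain of reacting atoms there runs C6, N2, O4, and its two ends are C6 and O4. The right molecule is the nitrile: C8 is triple-bonded to N5, and N5 has no other neighbour. C8 also carries an amine nitrogen, which bears one methyl group and one phenyl ring. That nitrogen and its two groups are drawn unchanged on both sides of the arrow, as is the methyl group on C6.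

The pairing is crosswise: the carbon end of the nitrile oxide, C6, takes the nitrogen end of the nitrile, N5, and the oxygen end, O4, takes the nitrile carbon, C8. N2-O4 is drawn as a single bond on both sides of the arrow.

What is new in the product is a five-membered ring, C8, O4, N2, C6, N5, with the formal charges gone. C6 now bears N5 beside its methyl group, and C8 bears O4 beside its amine nitrogen. No atom leaves.

Counted from the separated molecules: electronic energies, gas phase, geometries from B3LYP-D3(BJ)/def2-SVP throughout. -3.1 kcal/mol: by so much this step's barrier moves from M06-2X/def2-TZVP, 15.1 kcal/mol, to ωB97M-V/def2-TZVP, 12.0 kcal/mol. Over 32 steps of the class, computed alike, that change has a median of -2.9 kcal/mol; its middle eight tenths run from -3.2 kcal/mol to -2.4 kcal/mol: this step lies inside that span. The barrier at M06-2X/def2-TZVP with the class's median added came within 0.5 kcal/mol of the barrier at ωB97M-V/def2-TZVP in eight of ten or more of these steps: allow for as much on a next step of the class. On this step itself 15.1 kcal/mol with the median added gives 12.2 kcal/mol, 0.2 kcal/mol from the 12.0 kcal/mol at ωB97M-V/def2-TZVP: within that allowance; with nothing added the two barriers lie 3.1 kcal/mol apart; this step is itself among the 32 steps counted.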